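`N#Cc1ccc([C:4]([C:9]2=[C:8]([CH3:1])CCC2)=[O:6])cc1>>N#Cc1ccc(/[C:4](=[C:9]2\CCC[C:8]2=[CH2:1])[OH:6])cc1`

`Fc1cccc([C:4]([C:9]2=[C:8]([CH3:1])CCC2)=[O:6])c1>>Fc1cccc(/[C:4](=[C:9]2\CCC[C:8]2=[CH2:1])[OH:6])c1`

The pair shown is made of two reactions of a single class: each time, from left to right as drawn, a [1,5] sigmatropic shift of hydrogen from a methyl group, cis to the carbonyl group, to the oxygen of an enone or enal, giving a dienol.

The five-membered carbon ring and the named atoms C1, H1, C4, O6, C8 and C9 are common to the 4-cyanophenyl member and the 3-fluorophenyl member. On the left-hand side of each reaction, the ring holds a double bond between C8 and C9. C8 bears the methyl carbon C1, one of whose hydrogens is H1, and C9 bears the carbonyl carbon C4, which is double-bonded to O6. On the right-hand side stands a dienol, with a hydroxyl group on C4 and a methylene end on C8. The H1-O6 bond forms and the H1-C1 bond breaks. C1-C8 rises to a double bond, and so does C9-C4. C8-C9 drops to a single bond, and so does C4-O6. All of this is common to both reactions. The one group that is changed is the aryl ring on C4, a carbon whose bonds change, and it is bonded to C4 on both sides of each reaction. In the 4-cyanophenyl member, the cyano group stands on the ring carbon opposite the one bonded to C4. In the 3-fluorophenyl member, the fluorine stands on a ring carbon separated from that one by a single ring carbon. Neither the cyano group nor the fluorine is on an atom whose bonds change, or next to one.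

Two reaction energies within 1.0 kcal/mol of each other are too close to call; otherwise the more negative one is named as the lower; for both members the reaction energy is taken between the reactant and the product, each at its lowest located minimum, right-hand side less left-hand side; the level B3LYP-D3(BJ)/def2-SVP and the gas phase are common to the four reaction energies; the structures of reactants and products were optimised once, at B3LYP-D3(BJ)/def2-SVP, and their harmonic frequencies come from that level too; free energy is meant at 298.15 K, with each molecule as an ideal gas at 1 atm. For the reaction energy in electronic energy the calculation returns 10.6 kcal/mol for the 4-cyanophenyl member and 12.1 kcal/mol for the 3-fluorophenyl member; the two differ by 1.5 kcal/mol, with the 4-cyanophenyl member the lower. The reaction energies in free energy are 12.1 kcal/mol (the 4-cyanophenyl member) and 13.5 kcal/mol (the 3-fluorophenyl member): the 4-cyanophenyl member is lower in reaction energy by 1.4 kcal/mol. On paper, the 3-fluorophenyl member's reaction forwards and the 4-cyanophenyl member's backwards add up to an exchange, whose energy is the 3-fluorophenyl member's reaction energy less the 4-cyanophenyl member's. On going from electronic energy to free energy the reaction energy of the 4-cyanophenyl member shifts by +1.5 kcal/mol, the one of the 3-fluorophenyl member by +1.4 kcal/mol; the difference between the two changes by 0.1 kcal/mol, from +1.5 kcal/mol to +1.4 kcal/mol. For this class the count runs over 148 pairs, which draw on 120 reactions: one reaction energy shifts by 1.3 kcal/mol and a pair's difference by 0.3 kcal/mol (median sizes); in eight pairs out of ten the difference changes by 0.5 kcal/mol at most; a lower member is named in electronic energy in 89 pairs; in free energy that member stays lower in 77, gives way in none, and the call is too close in 12; this pair is one of the pairs counted for the class. For a pair of the class that was not counted, the difference in electronic energy is kept as the estimate in free energy, with 0.5 kcal/mol either way covering eight cases out of ten; the ranking is kept in 77 of 89 ranked pairs; a difference changes by 0.3 kcal/mol in the median, a reaction energy on its own shifts by 1.3 kcal/mol: at least twice as much; the accuracy of the harmonic treatment is not what these counts test. This pair's own difference changes by 0.1 kcal/mol between the two settings, within the rule's 0.5 kcal/mol; the 4-cyanophenyl member stays the lower member, in electronic energy and in free energy.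

How often such an estimate holds was counted on some computed cases of the class; for further cases it may hold less often.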